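Notes to self on a forecast-versus-calculation check. On seeing the structures, the forecaster thought that everything would happen in a single event. The forecaster reasoned that a methyl shift from a saturated carbon onto an imine carbon should be an unfavourable motion, because a methyl group would have no lone pair to steady the bridging arrangement. It reasoned that the migrating carbon would have to sit in a three-centre situation. The forecaster pictured the water as tying a small proton-transfer ring to that bridging methyl, and it thought that such a ring would be cramped in the gas phase. In the forecaster's view the hydroxymethyl group would give no help. From this it expected a barrier above that of a plain imine hydration. For the geometry, the forecaster expected the methyl to sit about evenly between its two carbons, and it expected the water hydrogen to have gone a good part toward nitrogen. The forecaster judged that the product should be only moderately more stable than imine plus water, and it assumed that all bonds would be substantially reorganised at the saddle point. The forecaster concluded that the transition state should be central.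

Now my own reading of the drawn structures. The reactants are the imine `[H]/[N:6]=[C:2](/CO)[CH:3](C)[CH3:8]` and water `[OH2:5]`, and the product is the single amino alcohol `C[CH:3]([OH:5])[C:2](CO)([NH2:6])[CH3:8]`. Between the two pictures, C2-C8 forms, C3-O5 forms and N6-H5 forms. C3-C8 breaks and O5-H5 breaks. C2-N6 is drawn double in the reactant and drops to a single bond in the product. The reacting atoms form a ring of six at the transition state.

Geometry next. The calculation gives C2-C8 at 1.71 Å and C3-O5 at 2.30 Å and N6-H5 at 1.90 Å and C3-C8 at 2.18 Å and O5-H5 at 1.00 Å at the transition state.

Before reading any bond orders, a note on definitions: by bond order is meant the Wiberg bond order in the IAO basis, by charge the IAO charge, at B3LYP-D3(BJ)/def2-SVP on the data set's geometries. For the methyl carbon the calculation gives a C2-C8 bond order of 0.67 at the transition state and a C3-C8 bond order of 0.26. By both length and bond order, the methyl sits further toward C2 than the roughly even position that the forecaster expected. On the methyl's old and new bonds: C3-C8 has made 74% of its change in bond order, and C2-C8 has made 67% of its change in bond order. On the water side: C3-O5 has made 21% of its change in bond order, N6-H5 has made 15% of its change in bond order, and O5-H5 has made 17% of its change in bond order. Setting the methyl bonds beside the water bonds: C2-C8 is further along than C3-O5 at the transition state, and at the transition state, O5-H5 is less advanced than C3-C8. For the former double bond the calculation gives a C2-N6 bond order of 1.23 at the transition state. Over the whole set, the several forming and breaking bonds have made 39% of their change in bond order on average. The charges the calculation gives include a charge of -0.75 e on N6 and a charge of -0.40 e on C8.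

Now the energies, convention noted once: barriers are counted from the separate reactants, each as the data set optimised it on its own; unless something else is named they are given in electronic energy, in the gas phase, at B3LYP-D3/TZVP. The energies are the RGD1 data set's own, at B3LYP-D3/TZVP; the set assigned the saddle point to this reaction with a trained classifier and reports no path followed from it at a DFT level; bond orders and charges are ours, at B3LYP-D3(BJ)/def2-SVP on the data set's geometries. The calculation gives a barrier in electronic energy at B3LYP-D3/TZVP in the gas phase (above the separate reactants, each as the data set optimised it on its own) that comes to 72.8 kcal/mol. For the two sides it gives a reaction energy in electronic energy at B3LYP-D3/TZVP in the gas phase (between the molecules of the two sides, each as the data set optimised it on its own) that comes to -10.1 kcal/mol. For the way back it gives a reverse barrier of 82.8 kcal/mol in electronic energy at B3LYP-D3/TZVP in the gas phase (above the product as the data set optimised it on its own).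

Verdicts, item by item. On the barrier: the blind forecast of 60.0 kcal/mol for the barrier in electronic energy at B3LYP-D3/TZVP in the gas phase (above the separate reactants, each as the data set optimised it on its own) lies 12.8 kcal/mol under the calculated value. On the breaking methyl bond: the blind forecast of 2.00 Å for C3-C8 at the transition state is 0.18 Å shorter than the calculated value. On the hydrogen and nitrogen: the forecast of 1.30 Å for N6-H5 is 0.60 Å shorter than the calculated value. On the position of the saddle point: the blind forecast that the transition state would be central does not hold: the transition state is early.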